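`C=C1[CH-:5][C@@H:1](C(N)=O)[NH2+:7]1`

One bond has to be broken and none made: N7-C1 breaks, and the neighbouring bond C1-C5 rises to a double bond. The reactant `C=C1[CH-:5][C@@H:1](C(N)=O)[NH2+:7]1` is a ring of four atoms. N7 is an ammonium nitrogen with a formal positive charge, C1 is the ring carbon that bears the primary amide group, C5 is a ring carbon with a formal negative charge, and the fourth ring atom carries a methylene group outside the ring and joins C5 to N7. The two formal charges therefore sit across the ring from one another, with C1 between them on one side. In the product `C=C(/[CH:5]=[CH:1]/C(N)=O)[NH2:7]` the ring is open and the formal charges are gone. N7 has become a neutral amino group on the carbon that holds the methylene group, and the chain runs from that carbon through C5 and C1 to the amide group. The reacting atoms at the saddle point form a ring of four atoms, the ring of the reactant itself.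

The drawn structures leave several questions open. How long is the bond from nitrogen to carbon at the top of the climb, and what remains of its bond order there? Where on the path does the top lie? How high is it? Does the path pass through any separate phases?

Two conventions come before the numbers. For the energies, the level is B3LYP-D3(BJ)/def2-SVP in the gas phase and the energies are given in electronic energy, unless something else is named; a barrier is counted from the minimum at the reactant end of the path. For the bonding, the bond orders are of Wiberg's kind, in the IAO basis.

The place to look in the molecule is the ring edge between the ammonium nitrogen and the amide-bearing carbon. The calculation finds that 26% into the stretch of the path in which the bonds change, the electronic energy at B3LYP-D3(BJ)/def2-SVP in the gas phase stands at 7.7 kcal/mol above the minimum at the reactant end of the path; N7-C1 is 1.82 Å long (bond order 0.62). As for the location of the saddle point, the transition state lies at 26% of the stretch of the path in which the bonds change, and judged by how far the bond changes have come, the transition state is early. The calculation gives a barrier in electronic energy above the minimum at the reactant end of the path at B3LYP-D3(BJ)/def2-SVP in the gas phase that comes to 7.7 kcal/mol. On the same geometries, the second method gives a barrier in electronic energy above the minimum at the reactant end of the path at ωB97M-V/def2-TZVP//B3LYP-D3(BJ)/def2-SVP in the gas phase that comes to 10.8 kcal/mol.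

Beyond the saddle point the same edge of the ring remains the thing to watch. Where does its bond order pass the middle of its course? The calculation finds that N7-C1 reaches half of its change at 39% of the stretch of the path in which the bonds change. On the matter of phases, along the path the bonds change in one stage.

What is left to inspect is the distance between the two former ring neighbours toward the product end, where the nitrogen is turning into the amino group of the open chain. According to the calculation, 74% into the stretch of the path in which the bonds change, the electronic energy at B3LYP-D3(BJ)/def2-SVP in the gas phase stands at -10.4 kcal/mol above the minimum at the reactant end of the path; N7-C1 is 2.19 Å long (bond order 0.13).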